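Let us put the step on the board: `CN(C)/[CH:7]=[CH:8]/[CH:2]=[CH2:3].C/[CH:1]=[CH:9]\[N+](=O)[O-]>>CN(C)[C@@H:7]1[CH:8]=[CH:2][CH2:3][C@@H:1](C)[C@H:9]1[N+](=O)[O-]`.

We begin with the bonds. C3-C1 forms and C7-C9 forms, and no bond breaks outright in the drawing. Around them the double bonds shift: C3-C2 drops to a single bond, C8-C7 drops to a single bond, C1-C9 drops to a single bond, and C2-C8 rises to a double bond. Counting C7, C8, C2, C3, C1 and C9 gives us a ring of six atoms. The nitro group stays on C9, the methyl group on C1 and the dimethylamino group on C7. As drawn, from left to right, this step is a Diels-Alder reaction. The saddle point we are looking at is the exo one.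

Now the open questions. How high is this saddle point? Which quantity do we mean when we say barrier: the bare electronic energy, or something with the vibrations in it? And from which zero do we count, given that two molecules come in and one leaves?

We fix our convention on the board: unless something else is named, an energy here is an electronic energy at ωB97M-V/def2-TZVP on geometries from B3LYP-D3(BJ)/def2-SVP in the gas phase and a barrier is counted from the separated molecules. On that footing the calculation gives the step an 8.8 kcal/mol barrier above the separated molecules, in electronic energy at ωB97M-V/def2-TZVP//B3LYP-D3(BJ)/def2-SVP in the gas phase.

Now we walk through the kinds of energy, one line at a time. Zero-point energy comes next, and with it the step shows an 11.1 kcal/mol barrier above the separated molecules, in electronic energy with zero-point energy at ωB97M-V/def2-TZVP//B3LYP-D3(BJ)/def2-SVP in the gas phase. The enthalpy line has a 10.3 kcal/mol barrier above the separated molecules, in enthalpy at ωB97M-V/def2-TZVP//B3LYP-D3(BJ)/def2-SVP in the gas phase.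

The free energy of activation is the Gibbs energy of the saddle point minus that of the starting point, the quantity that goes into the rate constant.

The harmonic treatment gives a 25.3 kcal/mol barrier above the separated molecules, in free energy (harmonic, 1 atm) at ωB97M-V/def2-TZVP//B3LYP-D3(BJ)/def2-SVP in the gas phase. The treatment of the low modes after Grimme gives a 25.6 kcal/mol barrier above the separated molecules, in free energy (low modes after Grimme, 1 atm) at ωB97M-V/def2-TZVP//B3LYP-D3(BJ)/def2-SVP in the gas phase. Then we change the standard state. The harmonic line now has a 23.4 kcal/mol barrier above the separated molecules, in free energy (harmonic, 1 M) at ωB97M-V/def2-TZVP//B3LYP-D3(BJ)/def2-SVP in the gas phase. The line after Grimme has a 23.7 kcal/mol barrier above the separated molecules, in free energy (low modes after Grimme, 1 M) at ωB97M-V/def2-TZVP//B3LYP-D3(BJ)/def2-SVP in the gas phase.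

All of this has been counted from the separated molecules. The other zero is the complex that the two partners form, the minimum at the reactant end of the path. Counted from there, the step has a 13.7 kcal/mol barrier above the complex of the two partners, in electronic energy at ωB97M-V/def2-TZVP//B3LYP-D3(BJ)/def2-SVP in the gas phase. From that same complex, the free energy comes out as a 16.4 kcal/mol barrier above the complex of the two partners, in free energy (low modes after Grimme, 1 M) at ωB97M-V/def2-TZVP//B3LYP-D3(BJ)/def2-SVP in the gas phase.

How far apart do the two zeros lie? Counted from the complex of the two partners the barrier in electronic energy at B3LYP-D3(BJ)/def2-SVP in the gas phase is 9.0 kcal/mol higher than counted from the separated molecules. Keep basis-set superposition in mind: with a double-zeta basis, partners that sit close use each other's basis functions, so the complex and the saddle point both come out a few kcal/mol too low relative to the separated molecules.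

Where does the step lead? The step has a reaction energy that comes to -27.5 kcal/mol between the minima at the two ends of the path, in electronic energy at B3LYP-D3(BJ)/def2-SVP in the gas phase. The same path also has a reaction energy that comes to -35.5 kcal/mol between the minima at the two ends of the path, in electronic energy at ωB97M-V/def2-TZVP//B3LYP-D3(BJ)/def2-SVP in the gas phase.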